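From the first look the forecaster judged the two ends of the four-atom chain very unlike each other. The step as drawn is this: `COC(OC)[C:2](=[O:5])[CH:4]=[C:1]=[O:8].C[C:9]#[CH:3]>>COC(OC)[c:2]1[o:5][c:9](C)[cH:3][c:1](=[O:8])[cH:4]1`. As drawn, from left to right, this step is a [4+2] cycloaddition of an alpha-oxoketene with an alkyne to a 4H-pyran-4-one. Partner A is `COC(OC)[C:2](=[O:5])[CH:4]=[C:1]=[O:8]`, which bears C1, C2, C4, O5 and O8, and partner B is `[CH:3]#[C:9]C`, which bears C3 and C9.

Reading the drawing, the chain in partner A runs from O5 through C2 and C4 to C1, and O8 is bonded to C1 as the ketene oxygen. C2 also carries the carbon with the two methoxy groups. In partner B, C9 bears the methyl group and C3 bears a hydrogen. Two bonds form, C1-C3 and O5-C9, and a six-membered ring closes. O8 stays on C1 as the carbonyl outside the ring.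

The forecaster reasoned that C1 should be strongly electrophilic, held between its cumulated double bonds. It thought O5 would be a soft end that engages only late. The forecaster reasoned that the methyl group on C9 should push electron density toward C3, which would make C3 the nucleophilic end. It expected C3 to pair with C1 and C9 to pair with O5. From this the forecaster expected a strongly asynchronous transition state. The C1-C3 bond would be well advanced there, while the O5-C9 contact would still be long.

The forecaster argued that alkynes should be sluggish partners because of a stiff pi bond. It thought this alkyne carried no activating group to help. It reasoned that a reactive ketene should ease the barrier, and that the balance of the two would set its figure above the complex. Last, the forecaster reasoned that one bond well along and the other barely started should place the transition state midway overall, so it thought the transition state central.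

Now the optimised structure. For the new carbon-carbon contact the calculation finds a C1-C3 distance of 2.02 Å at the transition state. The forecast of 2.05 Å for C1-C3 came out 0.03 Å too long, which counts as a hit. The new contact at the oxygen end comes to an O5-C9 distance of 2.30 Å. The forecast of 2.60 Å for O5-C9 came out 0.30 Å too long. Once the ring is closed, these two bonds stand at a C1-C3 distance of 1.47 Å at the product end of the path and an O5-C9 distance of 1.36 Å.

Distances give one view of a bond; bond orders give another. Charges are IAO charges and bond orders are Wiberg bond orders in the IAO basis, at B3LYP-D3(BJ)/def2-SVP. Across the two forming bonds, the bond order of C1-C3 at the transition state, 0.37, is larger than that of O5-C9, 0.14. Put as progress, C1-C3 stands at 35% of its change in bond order at the transition state, and O5-C9 stands at 13% of its change in bond order. On average the two forming bonds stand at 24% of their change in bond order. The blind forecast that the transition state would be central does not hold: the saddle point is early. Along the path C1-C3 changes before O5-C9, and the path runs in one stage. The pair shows a synchronicity of 0.54 at the transition state.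

The saddle point carries a single imaginary frequency of 433i cm-1. Turning to that motion, C1-C3 makes up 78% of the stretching of the two forming bonds in the imaginary mode, and O5-C9 makes up 22% of the stretching of the two forming bonds in the imaginary mode. Some old bonds in partner A are on the move as well, with a bond order of 1.25 for C2-C4 at the transition state, a bond order of 1.41 for C4-C1 and a bond order of 1.62 for O5-C2. In partner B the triple bond shows a bond order of 2.45 for C9-C3.

Charge also passes between the molecules: partner B has given up 0.19 e of charge at the transition state, and partner A has taken up 0.19 e of charge at the transition state. The orbitals belong beside that. The gap from the HOMO of partner A to the LUMO of partner B at B3LYP-D3(BJ)/def2-SVP, 8.3 eV, is larger than the gap from the HOMO of partner B to the LUMO of partner A at B3LYP-D3(BJ)/def2-SVP, 5.7 eV.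

The energy side comes next. The level is ωB97M-V/def2-TZVP//B3LYP-D3(BJ)/def2-SVP in the gas phase and the energies are given in electronic energy, unless something else is named; a barrier is counted from the complex of the two partners. Across the whole path the calculation gives a reaction energy of -53.8 kcal/mol in electronic energy between the minima at the two ends of the path at ωB97M-V/def2-TZVP//B3LYP-D3(BJ)/def2-SVP in the gas phase. The cost of distorting the partners appears here as well: the 20.3 kcal/mol of electronic energy to distort partner A, the 9.7 kcal/mol of electronic energy to distort partner B and the electronic interaction energy of -15.5 kcal/mol between them add up to the barrier of 14.5 kcal/mol in electronic energy above the separated molecules at B3LYP-D3(BJ)/def2-SVP in the gas phase. The climb for this step comes out as a 24.3 kcal/mol barrier in electronic energy above the complex of the two partners at ωB97M-V/def2-TZVP//B3LYP-D3(BJ)/def2-SVP in the gas phase. The blind forecast of 27.0 kcal/mol for the barrier in electronic energy above the complex of the two partners at ωB97M-V/def2-TZVP//B3LYP-D3(BJ)/def2-SVP in the gas phase came out 2.7 kcal/mol too high.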